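The methoxymethyl member is drawn as `COCCC[C:6](C)([CH3:3])[Se@:5](C)=[O:9]>>COCCC[C:6](C)=[CH2:3].C[Se:5][OH:9]`, the trifluoromethyl member as `C[Se@:5](=[O:9])[C:6](C)(CCC(F)(F)F)[CH3:3]>>C[Se:5][OH:9].C[C:6](CCC(F)(F)F)=[CH2:3]`. The two reactions drawn here belong to one class: read from left to right, each is a selenoxide syn elimination.

The single change between the two structures is the group at the end of one chain: a methoxymethyl group in the methoxymethyl member, a trifluoromethyl group in the trifluoromethyl member. All other atoms of the two reactants are the same. Each reactant is a selenoxide in which Se5 carries a methyl group, a double bond to O9 and the tertiary carbon C6. Besides Se5, C6 bears a methyl group, the methyl carbon C3 and the chain. Two methylene groups link C6 to the changed group, which sits further off: it stands on no atom that gains or loses a bond and on no neighbour of one. In both reactions the H3-O9 bond forms, and the H3-C3 and C6-Se5 bonds break. The C3-C6 bond rises to a double bond. C3 becomes the methylene end of an alkene, and C6 keeps its methyl group and the chain. The products of each reaction are that alkene, which still carries the changed group, and methaneselenenic acid, in which Se5 keeps its methyl group and is singly bonded to O9, with the former H3 on O9.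

Which barrier is the lower is said only for gaps over 1.0 kcal/mol; both kinds of energy rest on the geometries computed at B3LYP-D3(BJ)/def2-SVP, and the harmonic frequencies are computed there too; either member's barrier starts from the reactant at its lowest located minimum; the barriers are given at B3LYP-D3(BJ)/def2-SVP, in the gas phase, all of them; a free energy here means 298.15 K and an ideal gas at 1 atm for every molecule. In electronic energy the barrier is 19.9 kcal/mol for the methoxymethyl member and 18.1 kcal/mol for the trifluoromethyl member; the trifluoromethyl member's is the lower by 1.8 kcal/mol. In free energy, the methoxymethyl member has a barrier of 13.7 kcal/mol and the trifluoromethyl member one of 14.0 kcal/mol; with 0.3 kcal/mol between the two, the barriers are too close to call. The barriers move by -6.2 kcal/mol for the methoxymethyl member and by -4.1 kcal/mol for the trifluoromethyl member between electronic energy and free energy; the gap, the trifluoromethyl member's barrier less the methoxymethyl member's, goes from -1.8 kcal/mol to +0.3 kcal/mol: a move of 2.1 kcal/mol. Over 76 counted pairs, made of 74 reactions of this class, the median size of a barrier's move is 3.9 kcal/mol, that of a gap's move 0.4 kcal/mol; 0.9 kcal/mol or less is the move of eight gaps in ten; of the 50 pairs whose gap is called in electronic energy, the order in free energy is the same in 40, the reverse in 1 and too close to call in 9; the class's count takes in this pair too. As for a further pair of this class, what the gap is in electronic energy serves as the estimate in free energy, and eight of ten stay within 0.9 kcal/mol of that; a single barrier is another matter: its median move, 3.9 kcal/mol, is at least twice the gap's, 0.4 kcal/mol; what is counted is what the change of the kind of energy does to a pair's gap, not the error of the harmonic treatment. This pair's gap moves by 2.1 kcal/mol, beyond the allowance of 0.9 kcal/mol; and the order that is called in electronic energy cannot be called in free energy.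

How often such an estimate holds was counted on some computed cases of the class; for further cases it may hold less often.

The electronic barriers are better taken from ωB97M-V/def2-TZVP, which on the same geometries gives 25.7 kcal/mol for the methoxymethyl member and 25.7 kcal/mol for the trifluoromethyl member. By those values the two barriers are too close to rank. In free energy, by the same corrections as above, they become 19.5 kcal/mol for the methoxymethyl member and 21.6 kcal/mol for the trifluoromethyl member, so there the methoxymethyl member has the lower barrier.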